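`CC(C)(C)[C:9]1=[CH:6]C[CH:7]=[CH:8]1.N#C[C:3]#[CH:2]`

The five-membered ring of the diene carries a tert-butyl group on C9, an inner carbon of the diene unit. That unit runs C6, C9, C8, C7, so its end carbons are C6 and C7, and a methylene group links these two ends. C6 stands next to the substituted carbon, whereas C7 stands next to C8, which bears a hydrogen. In the alkyne, C3 carries the cyano group and C2 carries a hydrogen. The reaction as drawn is `CC(C)(C)[C:9]1=[CH:6]C[CH:7]=[CH:8]1.N#C[C:3]#[CH:2]>>CC(C)(C)[C:9]1=[CH:8][C@H:7]2C[C@@H:6]1[CH:2]=[C:3]2C#N`. As drawn, from left to right, this step is a Diels-Alder reaction with an alkyne as the dienophile. C6-C2 and C7-C3 form as new bonds. C9-C8 rises to a double bond, C6-C9 and C8-C7 each drop to a single bond, and the triple bond C2-C3 drops to a double bond. At the transition state the reacting atoms form a ring of six atoms.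

From the structures the forecaster reasoned that the ring diene should be electron-rich and that its locked shape should cost no conformational energy. The cyano group was expected to make the alkyne a good partner by lowering its empty orbital. The tert-butyl group on an inner carbon was expected to stand only weakly in the way of the alkyne at C6. The forecaster concluded that any penalty from this group should be small. The forecaster reasoned that trading two pi bonds for two new single bonds should release energy, and that the cost of the bicyclic ring should offset this only in part.

The setting, unless another is named: electronic energy, ωB97M-V/def2-TZVP//B3LYP-D3(BJ)/def2-SVP, the gas phase, with a barrier measured from the separated molecules. The calculation finds a 15.6 kcal/mol barrier at ωB97M-V/def2-TZVP//B3LYP-D3(BJ)/def2-SVP in the gas phase, in electronic energy, above the separated molecules. The blind forecast of 15.0 kcal/mol for the barrier in electronic energy above the separated molecules at ωB97M-V/def2-TZVP//B3LYP-D3(BJ)/def2-SVP in the gas phase lies 0.6 kcal/mol under the calculated value and counts as a hit.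

The same structures can be scored again at other levels: keeping the structures of the saddle point and of the minima on both sides as B3LYP-D3(BJ)/def2-SVP gave them, the barrier in electronic energy above the separated molecules in the gas phase is 9.3 kcal/mol at B3LYP-D3(BJ)/def2-SVP, 14.0 kcal/mol at M06-2X/6-311+G(d,p), 12.3 kcal/mol at M06-2X/6-31G(d), 8.8 kcal/mol at PBE0-D3(BJ)/def2-TZVP and 15.6 kcal/mol at ωB97M-V/def2-TZVP. Set against the level that supplied the geometries, from B3LYP-D3(BJ)/def2-SVP to M06-2X/6-31G(d)//B3LYP-D3(BJ)/def2-SVP the barrier, counted from the separated molecules, rises by 3.0 kcal/mol; both barriers are in electronic energy in the gas phase. Likewise, from B3LYP-D3(BJ)/def2-SVP to M06-2X/6-311+G(d,p)//B3LYP-D3(BJ)/def2-SVP the barrier, counted from the separated molecules, rises by 4.7 kcal/mol; both barriers are in electronic energy in the gas phase. For the remaining functional, from B3LYP-D3(BJ)/def2-SVP to PBE0-D3(BJ)/def2-TZVP//B3LYP-D3(BJ)/def2-SVP the barrier, counted from the separated molecules, moves by 0.5 kcal/mol: the two values count as about the same; both barriers are in electronic energy in the gas phase.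

The medium comes last. Going from the gas phase to a conductor-like polarizable continuum model of toluene at B3LYP-D3(BJ)/def2-SVP, in electronic energy, moves the barrier, counted from the separated molecules, by 0.6 kcal/mol: the two values count as about the same, and going from the gas phase to the SMD (solvation model based on density) continuum model of toluene at B3LYP-D3(BJ)/def2-SVP, in electronic energy, moves the barrier, counted from the separated molecules, by 0.3 kcal/mol: the two values count as about the same. Going from the gas phase to a conductor-like polarizable continuum model of acetonitrile at B3LYP-D3(BJ)/def2-SVP, in electronic energy, lowers the barrier, counted from the separated molecules, by 1.4 kcal/mol, and going from the gas phase to the SMD (solvation model based on density) continuum model of acetonitrile at B3LYP-D3(BJ)/def2-SVP, in electronic energy, lowers the barrier, counted from the separated molecules, by 1.5 kcal/mol.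

What remains is where the step leads. The path has a -35.3 kcal/mol reaction energy at B3LYP-D3(BJ)/def2-SVP in the gas phase, in electronic energy, between the minima at the two ends of the path. It also has a -38.3 kcal/mol reaction energy at ωB97M-V/def2-TZVP//B3LYP-D3(BJ)/def2-SVP in the gas phase, in electronic energy, between the minima at the two ends of the path. The step shows a -42.2 kcal/mol reaction energy at ωB97M-V/def2-TZVP//B3LYP-D3(BJ)/def2-SVP in the gas phase, in electronic energy, between the separate, relaxed molecules of the two sides. The blind forecast of -36.0 kcal/mol for the reaction energy in electronic energy between the separate, relaxed molecules of the two sides at ωB97M-V/def2-TZVP//B3LYP-D3(BJ)/def2-SVP in the gas phase lies 6.2 kcal/mol over the calculated value.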